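`CC(C)(C)[C@@H:1]1[CH2:4][O:9][C:6]1=O`

A tert-butyl group and a hydrogen sit on C1, two hydrogens sit on C4, a carbonyl oxygen sits on C6, and O9 links C4 to C6 in the reaction as drawn: `CC(C)(C)[C@@H:1]1[CH2:4][O:9][C:6]1=O>>CC(C)(C)[CH:1]=[C:6]=O.[CH2:4]=[O:9]`.

As drawn, from left to right, this step is a [2+2] cycloreversion of a beta-lactone to a ketene and a carbonyl compound.

What stands on each side? On the left stands one molecule, `CC(C)(C)[C@@H]1COC1=O`, a four-membered cyclic ester. On the right stand two: the ketene `CC(C)(C)C=C=O`, which carries the tert-butyl group, and formaldehyde `C=O`.

Which bonds are gone, and which are new on the product side? C1-C4 breaks and O9-C6 breaks. C1-C6 rises to a double bond, and C4-O9 rises to a double bond. The ketene takes C1 and C6, and formaldehyde takes C4 and O9.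

What becomes of the stereocentre? C1 is the stereocentre of the lactone, and on the right it is a doubly bonded ketene carbon.

The comparison is of electronic energies in the gas phase; by reaction energy is meant the difference between the separate, relaxed molecules of the two sides; only the level of the energy changes: the geometries are those of B3LYP-D3(BJ)/def2-SVP. The reaction energy of this step is 37.7 kcal/mol at M06-2X/def2-TZVP, 39.0 kcal/mol at ωB97M-V/def2-TZVP; the shift is +1.3 kcal/mol.

Within the class, over 167 counted steps, the shift has its median at +1.6 kcal/mol; +1.0 kcal/mol to +2.1 kcal/mol holds eight of ten; among those counted, this step lies inside that span.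

For a further step in this class, the class's rule gives its reaction energy at ωB97M-V/def2-TZVP as the one at M06-2X/def2-TZVP plus 1.6 kcal/mol, allowing 0.6 kcal/mol, that span's farthest reach from its median; it is the shift's spread that the margin measures: how near either level comes to the true value is another matter. Applied to this step, the rule turns 37.7 kcal/mol into 39.3 kcal/mol (plus 1.6 kcal/mol); at ωB97M-V/def2-TZVP the calculation gives 39.0 kcal/mol, 0.3 kcal/mol away, inside the margin.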